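What happens, bond by bond, when the two molecules of `C[N-:5][N+:4]#[C:2]C1CC1.CN(C)[C:9]#[N:7]>>CN(C)[c:9]1[n:5](C)[n:4][c:2](C2CC2)[n:7]1` combine, and how high is the barrier of this step?

On the left, C2 carries a cyclopropyl group and is drawn with a triple bond to N4, which bears the formal positive charge. N4 is joined to N5, which bears the formal negative charge and a methyl group. In the other molecule, C9 carries a dimethylamino group and is drawn with a triple bond to N7, and N7 carries no substituent. Partner A is `C[N-:5][N+:4]#[C:2]C1CC1`, which bears C2, N4 and N5, and partner B is `CN(C)[C:9]#[N:7]`, which bears N7 and C9.

The step drawn here, read from left to right, is a 1,3-dipolar cycloaddition of a nitrile imine to a cyano group.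

Two bonds form: C2-N7 and N5-C9. The product ring then has five atoms, namely C2, N4, N5, C9 and N7, with the cyclopropyl group on C2, the methyl group on N5 and the dimethylamino group on C9. Several questions stay open at this point. Do the two new bonds arise in a single passage or through an intermediate? How long are they at the saddle point, and how far has each come? Which partner gives up electrons?

The path runs in one stage, and the saddle point has a single imaginary frequency of 380i cm-1. The optimised structure there has C2-N7 at 1.98 Å and N5-C9 at 2.48 Å at the transition state, against a C2-N7 distance of 1.37 Å at the product end of the path and an N5-C9 distance of 1.36 Å.

To follow the changes in the bonds, one convention is needed: by bond order is meant the Wiberg bond order in the IAO basis, by charge the IAO charge, at B3LYP-D3(BJ)/def2-SVP. C2-N7 has covered 27% of the way to its product bond order at the transition state, and N5-C9 has covered 11% of the way to its product bond order. Along the path N5-C9 lags behind C2-N7. On average the two forming bonds stand at 19% of their change in bond order at the transition state, and the transition state is early.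

Now the direction of electron flow between the partners. Partner B has given up 0.10 e of charge at the transition state, and partner A has taken up 0.10 e of charge at the transition state. Among the frontier orbitals, the gap from the HOMO of partner B to the LUMO of partner A at B3LYP-D3(BJ)/def2-SVP, 6.3 eV, is smaller than the gap from the HOMO of partner A to the LUMO of partner B at B3LYP-D3(BJ)/def2-SVP, 6.7 eV.

How high is the barrier, then? For the energies, what follows is electronic energy at ωB97M-V/def2-TZVP on geometries from B3LYP-D3(BJ)/def2-SVP in the gas phase, with each barrier counted from the separated molecules, wherever nothing else is named. The calculation gives a 6.0 kcal/mol barrier above the separated molecules, in electronic energy at ωB97M-V/def2-TZVP//B3LYP-D3(BJ)/def2-SVP in the gas phase.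

What does it cost to bend each partner into its shape at the saddle point, and what does their interaction return? In the calculation, the 17.2 kcal/mol of electronic energy to distort partner A, the 2.8 kcal/mol of electronic energy to distort partner B and the electronic interaction energy of -16.3 kcal/mol between them add up to the barrier of 3.7 kcal/mol in electronic energy above the separated molecules at B3LYP-D3(BJ)/def2-SVP in the gas phase.

Where does the step end? The computed end point is a reaction energy of -91.3 kcal/mol between the separate, relaxed molecules of the two sides, in electronic energy at ωB97M-V/def2-TZVP//B3LYP-D3(BJ)/def2-SVP in the gas phase.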